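A: How high is the barrier in this step?

B: We begin with the drawing. `[Pd+:1](<-[P:5](C(C)(C)C)(c1ccccc1-c1ccccc1)C(C)(C)C)(<-[OH:2][B-:4](O)(O)[c:6]1sccc1)[c:3]1c[nH]c(c1)C(=O)OCC[n+]1cc(C(=O)[O-])ccc1>>[Pd:1]([c:6]1cccs1)(<-[OH:2][B:4](O)O)(<-[P:5](C(C)(C)C)(c1ccccc1-c1ccccc1)C(C)(C)C)[c:3]1cc(C(OCC[n+]2cccc(C(=O)[O-])c2)=O)[nH]c1` A neural network potential, OrbMol v2, supplied both geometries and energies.

A: What sits on palladium at the start?

B: Pd1 carries three drawn bonds: a pyrrole ring through C3, a phosphine through P5, and a boronate through O2. The phosphine is biphenylyl di-tert-butylphosphine, bound through P5. The pyrrole ring holds an ester beside its ring nitrogen, and the ester arm runs through an ethylene link to a pyridinium ring bearing a carboxylate.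

A: And on boron?

B: B4 carries O2, two further hydroxyl groups and a thienyl group, attached through C6, the ring carbon next to sulfur. The charges stand on Pd1 and B4, and the end drawing has neither.

A: Which group moves?

B: The thienyl group travels from B4 to Pd1, while O2 stays on both atoms. What happens here is the transmetalation of an aryl boronate to palladium. The bond Pd1-C6 is completed, and C6-B4 is lost.

A: How far does C6 have to travel?

B: C6 already touches Pd1 at the start, though the drawing shows no bond between the two. Pd1-C6 goes from 2.36 Å at the outset to 2.15 Å at the top and to 2.02 Å at the finish. At the outset C6-B4 is 1.67 Å, at the top 1.96 Å.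

A: What happens to the boron centre along the way?

B: The total of the angles between the oxygens at B4 goes from 330° at the outset to 342° at the top and to 360° at the finish. B4-O2 reads 1.48 Å at the top, against 1.54 Å at the outset and 1.40 Å at the finish.

A: Do the bonds that stay on Pd1 take part?

B: At the outset Pd1-C3 is 1.99 Å, at the top 2.00 Å, at the finish 1.99 Å. Pd1-O2 goes from 2.13 Å at the outset to 2.17 Å at the top.

A: How are the atoms on Pd1 arranged?

B: At the top the four atoms on Pd1 pair off, C6 across from P5 and O2 across from C3. The angle P5-Pd1-C6 goes from 172° at the top to 175° at the finish.

A: What method stands behind the numbers?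

B: The potential was fitted to reproduce ωB97M-V/def2-TZVPD.

A: Then back to my first question: how high is it?

B: All is gas phase and electronic energy, with the first minimum as the zero, save where noted. The step has a barrier of 3.9 kcal/mol in electronic energy. Only one starting conformer was followed. The thermal treatment gives a free energy barrier of 3.6 kcal/mol at 298 K (low modes after Grimme).

A: Where does the step end up?

B: The second minimum sits 10.2 kcal/mol below the first in electronic energy. The free energy of the step at 298 K comes to -10.6 kcal/mol. The same profile gives 14.1 kcal/mol in electronic energy for the reverse step.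

A: And what does this profile cover?

B: This is one step of the cycle, from a complex taken as formed.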